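The bond to be made in `C[C:6]1([OH:8])ON[CH:7]=[N:2]1>>C[C:6]1=[N:2][CH:7]([OH:8])NO1` is C7-O8, and the bond to be broken is C6-O8. By its class are meant the steps of two public data sets, computed anew, that share its pattern of bonds formed, broken and changed in order between the same elements. The reactant is a neutral five-membered ring that runs from C6 through a ring oxygen, a ring nitrogen bearing one hydrogen, C7 and N2, and back to C6. C6 carries four single bonds: to a methyl group, to the hydroxyl oxygen O8, to the ring oxygen and to N2. C7 carries one hydrogen, a single bond to the ring nitrogen and a double bond to N2. N2 bears no hydrogen and has C6 and C7 as its two neighbours. The two carbons share no bond with each other, and N2 is the atom between them on this side of the ring. The ring oxygen and the ring nitrogen are joined by a single bond that stays untouched in this step. O8 keeps its hydrogen: what changes place is a whole hydroxyl group, from C6 to C7. The double bond changes place in the same step: C7-N2 drops to a single bond, and C6-N2 rises to a double bond. The ring of the reactant stays closed, and the ring of the product is again five-membered. At the saddle point the reacting atoms C6, N2, C7 and O8 form a ring of four atoms. In the product C7 is a saturated carbon bearing a hydrogen, the hydroxyl group, the ring nitrogen and N2, and C6 bears the methyl group, the ring oxygen and its double bond to N2. On geometries from B3LYP-D3(BJ)/def2-SVP throughout: electronic energies in the gas phase, with barriers from the minimum at the reactant end of the path. This step's barrier is 67.3 kcal/mol at M06-2X/def2-TZVP and 63.0 kcal/mol at ωB97M-V/def2-TZVP: it moves by -4.3 kcal/mol. Of its class 72 steps are computed alike: for them that move has a median of -3.7 kcal/mol, and eight of ten lie between -4.5 kcal/mol and -2.5 kcal/mol: this step lies inside that span. For a next step of this class computed alike: add the class's median to the barrier at M06-2X/def2-TZVP and allow for 1.2 kcal/mol: in eight of ten or more of these steps the sum lay that near the barrier at ωB97M-V/def2-TZVP. On this step itself 67.3 kcal/mol with the median added gives 63.6 kcal/mol, 0.6 kcal/mol from the 63.0 kcal/mol at ωB97M-V/def2-TZVP: within that allowance; with nothing added the two barriers lie 4.3 kcal/mol apart; this step is itself among the 72 steps counted.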